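The bonds to be made in `CC(=O)[C:9]#[N+:4][O-:1].COC[C:8](C)=[S:7]>>COC[C@:8]1(C)[O:1][N:4]=[C:9](C(C)=O)[S:7]1` are C9-S7 and O1-C8, and the drawing marks no bond as broken. The step drawn here, read from left to right, is a 1,3-dipolar cycloaddition of a nitrile oxide to a thiocarbonyl group. Partner A is `CC(=O)[C:9]#[N+:4][O-:1]`, which bears O1, N4 and C9, and partner B is `COC[C:8](C)=[S:7]`, which bears S7 and C8. In the product, S7-C8 drops to a single bond, and C9-N4, drawn triple in partner A, is drawn double. The new ring holds five atoms: C8, O1, N4, C9 and S7. An acetyl group stands on C9, and C8 bears a methyl and a methoxymethyl group. How long are the new bonds at the transition state, how far have they come, and which partner gives up electrons? What does each partner pay to reach that shape, how high is the barrier, and where does the step end?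

The optimised structure has C9-S7 at 2.46 Å and O1-C8 at 2.34 Å at the transition state. The finished ring has C9-S7 at 1.78 Å at the product end of the path and O1-C8 at 1.45 Å. The charges are IAO charges and the bond orders are of Wiberg's kind, in the IAO basis, at B3LYP-D3(BJ)/def2-SVP. On that scale, C9-S7 stands at 26% of its change in bond order at the transition state, and O1-C8 stands at 22% of its change in bond order. The two forming bonds have made 24% of their change in bond order on average, and the structure has a synchronicity of 0.91 at the transition state. The bonds present in the partners show a C9-N4 bond order of 2.11 at the transition state, an S7-C8 bond order of 1.59 and an N4-O1 bond order of 1.45. This is an early transition state, and the path has a single stage. The structure carries a net charge of 0.02 e on partner A at the transition state and a net charge of -0.02 e on partner B at the transition state.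

Energies are given in enthalpy at PBE0-D3(BJ)/def2-TZVP//B3LYP-D3(BJ)/def2-SVP in the gas phase, unless something else is named, and a barrier is counted from the complex of the two partners. For the bending, the electronic distortion energy of partner B at B3LYP-D3(BJ)/def2-SVP in the gas phase, 3.3 kcal/mol, is smaller than that of partner A, 12.0 kcal/mol. Set against this cost is an electronic interaction energy of -16.2 kcal/mol between the two distorted partners at the transition state at B3LYP-D3(BJ)/def2-SVP in the gas phase. The climb comes out as a barrier in enthalpy above the complex of the two partners at PBE0-D3(BJ)/def2-TZVP//B3LYP-D3(BJ)/def2-SVP in the gas phase that comes to 6.8 kcal/mol. The calculation ends the step with a reaction energy in enthalpy between the minima at the two ends of the path at PBE0-D3(BJ)/def2-TZVP//B3LYP-D3(BJ)/def2-SVP in the gas phase that comes to -36.3 kcal/mol.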